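`COC(=O)[C:10](Br)=[CH2:7].C[C:4](=[O:3])[O:1][OH:5]`

The forecaster's first thought on seeing the two structures concerned the double bond. It reasoned that the ester group on C10 would pull density out of the alkene. The bromine on the same carbon was thought to withdraw as well and to give back only weakly. The forecaster pictured the terminal oxygen of the peracid as the electrophile, so it expected a depleted double bond to react reluctantly. The barrier should therefore stand above what it would assume for a plain olefin.

Then the two new bonds to oxygen. The forecaster argued that C7 is the open, unsubstituted end and should carry the larger coefficient of the occupied orbital. O5 would then come closer to C7 and should stay further from C10. Finally the forecaster reasoned that a deactivated substrate should push the transition state further along the path, so it expected a central one.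

Now I go through it myself, step by step. I start with the names: partner A is `[CH2:7]=[C:10](Br)C(=O)OC`, which bears C7 and C10, and partner B is `C[C:4](=[O:3])[O:1][OH:5]`, which bears O1, O3, C4, O5 and H5. I read the drawn structures. C7-O5 forms and C10-O5 forms, so a three-membered ring closes on the former alkene. O5-O1 breaks. O5-H5 breaks and H5-O3 forms, so the hydrogen ends on the other oxygen of the acid. In the transition state, the ester carbonyl group is s-cis to the reacting double bond. I commit to that bookkeeping and move on.

Where does O5 stand at the saddle point? I take the methylene end as my opening question. The optimised structure has C7-O5 measuring 1.81 Å at the transition state. On this distance, the forecast of 1.98 Å for C7-O5 came out 0.17 Å too long. Next the substituted carbon. The same geometry shows C10-O5 measuring 2.31 Å. The forecast of 2.25 Å for C10-O5 came out 0.06 Å too short, which counts as a hit.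

The peroxide bond is my next stop. I find O5-O1 measuring 1.43 Å at the reactant end of the path, and then O5-O1 measuring 1.80 Å at the transition state. The hydrogen comes next: O5-H5 at the transition state, 1.01 Å, is shorter than H5-O3, 1.65 Å.

What moves in the imaginary mode? The saddle point carries a single imaginary frequency of 540i cm-1. Within it, of the stretching of the several forming and breaking bonds in the imaginary mode, C7-O5 makes up 50%, and of the stretching of the several forming and breaking bonds in the imaginary mode, O5-O1 makes up 31%. For the hydrogen, of the stretching of the several forming and breaking bonds in the imaginary mode, O5-H5 makes up 0%.

Now the sequence. The path runs in one stage. Along the path C7-O5 and O5-O1 change together. At the other carbon, along the path C10-O5 lags behind C7-O5. As for the hydrogen, along the path O5-O1 changes before O5-H5.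

I need an energy now, and a convention for it: energies are given in electronic energy at ωB97M-V/def2-TZVP//B3LYP-D3(BJ)/def2-SVP in the gas phase, unless something else is named, and a barrier is counted from the separated molecules. I begin with the cost of reshaping each partner. The 4.0 kcal/mol of electronic energy to distort partner A, the 22.8 kcal/mol of electronic energy to distort partner B and the electronic interaction energy of -10.9 kcal/mol between them add up to the barrier of 15.9 kcal/mol in electronic energy above the separated molecules at B3LYP-D3(BJ)/def2-SVP in the gas phase. That is the figure at the level of the geometry. The energy I want to settle on is a 29.5 kcal/mol barrier in electronic energy above the separated molecules at ωB97M-V/def2-TZVP//B3LYP-D3(BJ)/def2-SVP in the gas phase. The height of the climb: the blind forecast of 22.0 kcal/mol for the barrier in electronic energy above the separated molecules at ωB97M-V/def2-TZVP//B3LYP-D3(BJ)/def2-SVP in the gas phase came out 7.5 kcal/mol too low. Beyond the saddle point, the calculation yields a reaction energy in electronic energy between the separate, relaxed molecules of the two sides at ωB97M-V/def2-TZVP//B3LYP-D3(BJ)/def2-SVP in the gas phase that comes to -46.3 kcal/mol.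

One question is left: how far have the bonds come at the top? A word on terms: by bond order is meant the Wiberg bond order in the IAO basis, by charge the IAO charge, at B3LYP-D3(BJ)/def2-SVP. For the methylene end, C7-O5 stands at 51% of its change in bond order at the transition state. For the peroxide bond, O5-O1 stands at 45% of its change in bond order. At the substituted carbon, C10-O5 stands at 20% of its change in bond order. The bond from oxygen to hydrogen: O5-H5 stands at 8% of its change in bond order. Over the whole set, the several forming and breaking bonds have made 28% of their change in bond order on average. Regarding the position of the saddle point on the path, the blind forecast that the transition state would be central does not hold: this is an early transition state.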